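`CO/[CH:1]=[CH:3]/[CH:5]=[CH:7]/C.FC(F)(F)[CH:9]=[O:2]>>CO[C@@H:1]1[CH:3]=[CH:5][C@H:7](C)[O:2][C@H:9]1C(F)(F)F`

`C/[CH:7]=[CH:5]/[CH:3]=[CH:1]/Cl.FC(F)(F)[CH:9]=[O:2]>>C[C@@H:7]1[CH:5]=[CH:3][C@H:1](Cl)[C@@H:9](C(F)(F)F)[O:2]1`

Taken from left to right as drawn, the one reaction is a hetero-Diels-Alder reaction of a diene with a heterodienophile and so is the other.

Common to the methoxy member and the chloro member is the aldehyde on the left-hand side: C9 is doubly bonded to O2 and carries a trifluoromethyl group. Its partner in each case is a diene with double bonds C1-C3 and C5-C7, joined by the single bond C3-C5, and with a methyl group on C7. The right-hand side of each reaction is one molecule, a six-membered ring made up of C1, C3, C5, C7, O2 and C9. In that ring, C1-C9 forms and C7-O2 forms, and these two new bonds are what the left-hand side lacks. Three double bonds are gone: C1-C3 drops to a single bond, C5-C7 drops to a single bond, and C9-O2 drops to a single bond. C3-C5 rises to a double bond, the only one in the ring. The one group that is changed stands on C1: a methoxy group, attached through its oxygen, in the methoxy member, and a chlorine atom in the chloro member. It sits directly on C1 on both sides, at a diene terminus on the left and on the ring carbon bonded to C9 on the right, so it is on an atom whose bonds change.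

Both reaction energies are defined alike: the difference between the separate, relaxed molecules of the two sides, with the left-hand side subtracted; the structures of reactants and products were optimised once, in the gas phase, and both media use them; the level B3LYP-D3(BJ)/def2-SVP and electronic energy are common to the four reaction energies; two reaction energies within 1.0 kcal/mol of each other are too close to call; otherwise the more negative one is named as the lower.

In the gas phase, -29.1 kcal/mol is computed as the reaction energy of the methoxy member, -33.8 kcal/mol as that of the chloro member; the difference comes to 4.7 kcal/mol, and the lower value belongs to the chloro member.

In a conductor-like polarizable continuum model of acetonitrile the methoxy member shows a reaction energy of -27.1 kcal/mol, the chloro member one of -32.7 kcal/mol; the difference comes to 5.6 kcal/mol, and the lower value belongs to the chloro member.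

The difference, the chloro member's reaction energy less the methoxy member's, is what a formal exchange would cost or give: the chloro member's reaction forwards together with the methoxy member's backwards.

Putting the conductor-like model of acetonitrile in place of the gas phase shifts the methoxy member's reaction energy by +2.0 kcal/mol and the chloro member's by +1.1 kcal/mol: the difference goes from -4.7 kcal/mol to -5.6 kcal/mol, a change of 0.9 kcal/mol.

In this class, where 479 pairs of 470 reactions are counted, this change of medium shifts a reaction energy by 2.1 kcal/mol and the difference within a pair by 0.6 kcal/mol, median sizes; in eight pairs out of ten the difference changes by at most 1.3 kcal/mol; a lower member is named in the gas phase in 337 pairs; in the conductor-like model of acetonitrile that member stays lower in 318, gives way in 1, and the call is too close in 18; that count includes this pair.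

On a further pair from this class, no correction is applied: the difference in the gas phase is taken over in the conductor-like model of acetonitrile, and eight times out of ten that misses by 1.3 kcal/mol or less; the lower member stays the lower in 318 of 337 pairs that can be ranked; the 0.6 kcal/mol of a difference compares with 2.1 kcal/mol for a reaction energy on its own: at least double; the accuracy of the continuum model is not what these counts test.

This pair's own difference changes by 0.9 kcal/mol between the two settings, within the rule's 1.3 kcal/mol; the chloro member stays the lower member, in the gas phase and in the conductor-like model of acetonitrile.

How often such an estimate holds was counted on some computed cases of the class; for further cases it may hold less often.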